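`Cl[C:1]#[N+:6][O-:2].C[C:8](C)=[N:7]C(F)(F)F>>C[C:8]1(C)[O:2][N:6]=[C:1](Cl)[N:7]1C(F)(F)F`

`[CH:1]#[N+:6][O-:2].C[C:8](C)=[N:7]C(F)(F)F>>C[C:8]1(C)[O:2][N:6]=[CH:1][N:7]1C(F)(F)F`

The two reactions drawn here belong to one class: read from left to right, each is a 1,3-dipolar cycloaddition of a nitrile oxide to an imine.

The one difference between the two structures sits on C1: the chloro member has a chlorine atom there, the hydrogen member a hydrogen atom. One partner in both members is a nitrile oxide, a chain of three atoms, C1, N6 and O2, with a triple bond from C1 to N6, a positive formal charge on N6 and a negative formal charge on O2. The other partner, also common to both, is an imine with a double bond between N7 and C8; C8 carries two methyl groups and N7 carries a trifluoromethyl group. Two bonds form in each reaction: C1-N7 forms and O2-C8 forms. No bond breaks as drawn. N7-C8 drops to a single bond, and C1-N6, triple in the nitrile oxide, is drawn as a double bond in the product. The changed group stands directly on C1, an atom that gains a bond. Each product is an uncharged ring of five atoms, O2, N6, C1, N7 and C8, with the two methyl groups on C8, the trifluoromethyl group on N7, and the chlorine or hydrogen atom on C1.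

All barriers here are electronic energies from one level, B3LYP-D3(BJ)/def2-SVP; for either member a barrier is the height above the separated molecules; one set of geometries, from the gas phase, serves both media; a gap is called only where it is larger than 1.0 kcal/mol.

The barriers in the gas phase are 3.3 kcal/mol for the chloro member and 8.8 kcal/mol for the hydrogen member; between the two lies a gap of 5.5 kcal/mol, the chloro member being the lower.

In a conductor-like polarizable continuum model of acetonitrile the calculation gives 6.8 kcal/mol for the chloro member and 12.3 kcal/mol for the hydrogen member; between the two lies a gap of 5.5 kcal/mol, the chloro member being the lower.

Going from the gas phase to the conductor-like model of acetonitrile, the barrier of the chloro member moves by +3.5 kcal/mol, that of the hydrogen member by +3.5 kcal/mol; the gap, the hydrogen member's barrier less the chloro member's, stays at +5.5 kcal/mol: no move, to the tenth.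

Taking the counted pairs of the class together, 67 pairs of 59 reactions, the sizes of the moves have these medians: 2.5 kcal/mol for a barrier, 0.4 kcal/mol for a gap; for eight of ten gaps the move is 1.6 kcal/mol or less; among the 56 pairs with a called gap in the gas phase the order is the same in the conductor-like model of acetonitrile for 51, the other way round for none and too close to call for 5; this pair is one of those counted.

For a further pair of this class, the estimate of the gap in the conductor-like model of acetonitrile is the gap in the gas phase, to within 1.6 kcal/mol in eight cases of ten; a single barrier is another matter: its median move, 2.5 kcal/mol, is at least twice the gap's, 0.4 kcal/mol; what is counted is how the change of medium carries through a pair, not the error of the continuum model.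

Worked on this pair: a move of 0.0 kcal/mol, within the 1.6 kcal/mol that eight of ten keep; the chloro member has the lower barrier in the gas phase and in the conductor-like model of acetonitrile alike: the order holds.

How often such an estimate holds was counted on some computed cases of the class; for further cases it may hold less often.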